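What do the drawn structures show before any energy is quoted? The first molecule, `C1CC[S:4]C1`, is a ring of five atoms in which sulfur sits between two methylene groups. The second, `CO[CH2:8][Br:5]`, has a methylene carbon that bears bromine on one side and a methoxy oxygen on the other. In the products `CO[CH2:8][S+:4]1CCCC1` and `[Br-:5]` the sulfur carries a formal positive charge and the bromine has left as an anion. S4-C8 forms and C8-Br5 breaks, in the same step, and two neutral molecules become two ions.

How high should the climb be? The forecaster reasoned that the oxygen next to the reacting carbon would feed a lone pair into the positive charge growing there. It thought that bromide would leave readily and that the ring would tie back the arms on sulfur and leave its lone pair exposed. The forecaster expected the polar medium to steady the transition state, and it expected the medium to steady the ions at the end still more. The barrier was expected to lie below that of a plain alkyl bromide, and the products were expected to lie somewhat below the reactants.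

A number needs its convention. Here barriers are counted from the separated molecules; the geometries were optimised in that medium too; unless something else is named they are given in electronic energy, in a conductor-like polarizable continuum model of acetonitrile, at ωB97M-V/def2-TZVP//B3LYP-D3(BJ)/ma-def2-SVP (no p functions on hydrogen). In that convention the saddle point stands for a barrier in electronic energy above the separated molecules at ωB97M-V/def2-TZVP//B3LYP-D3(BJ)/ma-def2-SVP (no p functions on hydrogen) in a conductor-like polarizable continuum model of acetonitrile that comes to 6.0 kcal/mol. The blind forecast of 12.0 kcal/mol for the barrier in electronic energy above the separated molecules at ωB97M-V/def2-TZVP//B3LYP-D3(BJ)/ma-def2-SVP (no p functions on hydrogen) in a conductor-like polarizable continuum model of acetonitrile was 6.0 kcal/mol too high. The two sides of the equation are linked by a reaction energy in electronic energy between the separate, relaxed molecules of the two sides at ωB97M-V/def2-TZVP//B3LYP-D3(BJ)/ma-def2-SVP (no p functions on hydrogen) in a conductor-like polarizable continuum model of acetonitrile that comes to -4.0 kcal/mol. On the balance between the two sides, the blind forecast of -6.0 kcal/mol for the reaction energy in electronic energy between the separate, relaxed molecules of the two sides at ωB97M-V/def2-TZVP//B3LYP-D3(BJ)/ma-def2-SVP (no p functions on hydrogen) in a conductor-like polarizable continuum model of acetonitrile was 2.0 kcal/mol too low, which counts as a hit.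

What does the kind of energy do to the same saddle point? As a start, going from electronic energy to electronic energy with zero-point energy at B3LYP-D3(BJ)/ma-def2-SVP (no p functions on hydrogen) in a conductor-like polarizable continuum model of acetonitrile moves the barrier, counted from the separated molecules, by 0.3 kcal/mol, which counts as about the same. One kind further, going from electronic energy to enthalpy at B3LYP-D3(BJ)/ma-def2-SVP (no p functions on hydrogen) in a conductor-like polarizable continuum model of acetonitrile moves the barrier, counted from the separated molecules, by 0.6 kcal/mol, which counts as about the same. With the entropy term included, going from electronic energy to free energy (harmonic, 1 atm) at B3LYP-D3(BJ)/ma-def2-SVP (no p functions on hydrogen) in a conductor-like polarizable continuum model of acetonitrile raises the barrier, counted from the separated molecules, by 10.2 kcal/mol. How are soft vibrations to be handled? In the treatment after Grimme each vibration's entropy lies between that of a harmonic oscillator and that of a free rotor, nearer the rotor the softer the vibration, while zero-point energy and enthalpy stay harmonic. With it, going from electronic energy to free energy (low modes after Grimme, 1 atm) at B3LYP-D3(BJ)/ma-def2-SVP (no p functions on hydrogen) in a conductor-like polarizable continuum model of acetonitrile raises the barrier, counted from the separated molecules, by 11.7 kcal/mol. Changing the standard state as well leads to a barrier in free energy (low modes after Grimme, 1 M) above the separated molecules at ωB97M-V/def2-TZVP//B3LYP-D3(BJ)/ma-def2-SVP (no p functions on hydrogen) in a conductor-like polarizable continuum model of acetonitrile that comes to 15.8 kcal/mol.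

And from where is the count taken? The two partners can first form a complex, and from there the calculation has a barrier in electronic energy above the complex of the two partners at ωB97M-V/def2-TZVP//B3LYP-D3(BJ)/ma-def2-SVP (no p functions on hydrogen) in a conductor-like polarizable continuum model of acetonitrile that comes to 9.3 kcal/mol. For that same zero, the free energy appears as a barrier in free energy (low modes after Grimme, 1 M) above the complex of the two partners at ωB97M-V/def2-TZVP//B3LYP-D3(BJ)/ma-def2-SVP (no p functions on hydrogen) in a conductor-like polarizable continuum model of acetonitrile that comes to 9.4 kcal/mol. As to the distance between the two zeros, counted from the complex of the two partners the barrier in electronic energy at B3LYP-D3(BJ)/ma-def2-SVP (no p functions on hydrogen) in a conductor-like polarizable continuum model of acetonitrile is 4.1 kcal/mol higher than counted from the separated molecules. One caution: in a basis of this size each partner borrows the other's basis functions once the two are close, which lowers the complex and the transition state by a few kcal/mol against the separated molecules (basis-set superposition).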